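`CC[N+:5]([BH-:9](C)C)=[C:3](C)C>>CC[N:5]([B:9](C)C)[CH:3](C)C`

`COC[N+:5]([BH-:9](C)C)=[C:3](C)C>>COC[N:5]([B:9](C)C)[CH:3](C)C`

Each of the two reactions drawn here, read from left to right, is a hydride shift from boron to carbon in the Lewis adduct of a borane and an imine.

The ethyl member and the methoxymethyl member share their entire reacting core. In each reactant, N5 carries a formal positive charge and is doubly bonded to C3, which bears two methyl groups. N5 is also singly bonded to B9, which carries a formal negative charge and holds two methyl groups and the hydrogen H9. In both reactions the H9-C3 bond forms and the B9-H9 bond breaks, so H9 passes from boron to carbon. The C3-N5 bond drops to a single bond. Each product is a neutral aminoborane. Its N5 is bonded to three groups: the dimethylboryl group at B9, an isopropyl group whose central carbon is C3, and the varied group. That varied group is the one change in the drawing. The ethyl member has an ethyl group on N5, and the methoxymethyl member has a methoxymethyl group there, attached through its methylene carbon. The group therefore sits on an atom of the C3-N5 bond, one bond away from both C3 and B9, the two atoms that exchange H9.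

Both kinds of energy rest on the geometries computed at B3LYP-D3(BJ)/def2-SVP, and the harmonic frequencies are computed there too; either member's barrier starts from the reactant at its lowest located minimum; two barriers that lie 1.0 kcal/mol or less apart count as too close to call; the barriers are given at B3LYP-D3(BJ)/def2-SVP, in the gas phase, all of them; 298.15 K and 1 atm, ideal gas, are the conditions of the free energies. The barriers in electronic energy are 25.6 kcal/mol for the ethyl member and 23.9 kcal/mol for the methoxymethyl member; the methoxymethyl member's is the lower by 1.7 kcal/mol. In free energy one finds a barrier of 24.7 kcal/mol for the ethyl member and of 23.5 kcal/mol for the methoxymethyl member; the gap is 1.2 kcal/mol, and the lower barrier is the methoxymethyl member's. Between electronic energy and free energy the two barriers move by -0.9 kcal/mol (the ethyl member) and -0.4 kcal/mol (the methoxymethyl member); the methoxymethyl member's barrier less the ethyl member's makes a gap of -1.7 kcal/mol before the change and of -1.2 kcal/mol after, a move of 0.5 kcal/mol. For the 115 pairs counted in this class, which 80 reactions make up, the median size of a barrier's move is 0.7 kcal/mol, that of a gap's move 0.6 kcal/mol; 1.3 kcal/mol or less is the move of eight gaps in ten; of the 75 pairs whose gap is called in electronic energy, the order in free energy is the same in 66, the reverse in none and too close to call in 9; this pair is among those counted. If a further pair of this class is in question, the gap in free energy is usually found within 1.3 kcal/mol of the gap in electronic energy; a single barrier moves further, though by less than twice as much: 0.7 kcal/mol in the median against 0.6 kcal/mol; these numbers leave aside how near the harmonic treatment comes to the truth. This pair's gap moves by 0.5 kcal/mol, within the allowance of 1.3 kcal/mol; the methoxymethyl member has the lower barrier in electronic energy and in free energy alike: the order holds.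

How often such an estimate holds was counted on some computed cases of the class; for further cases it may hold less often.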